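`C=[C:2]1[C:1](N)=[C:7](C)C[CH2:6]1`

Student: What does a methyl group on C7, in place of a hydrogen, do to this ring contraction?

Let us begin with what the drawings show. The methyl member is `C=[C:2]1[C:1](N)=[C:7](C)C[CH2:6]1>>C=[C:2]=[C:1](N)[C:7]1(C)C[CH2:6]1`, and the hydrogen member is `C=[C:2]1[C:1](N)=[CH:7]C[CH2:6]1>>C=[C:2]=[C:1](N)[CH:7]1C[CH2:6]1`. In both reactants C2, C1, C7 and C6 belong to a five-membered ring. C2 carries an exocyclic methylene group, C1 carries the amino group, and C7 is joined to C1 by a double bond. Between reactant and product C6-C2 breaks and C6-C7 forms. In the product C6, C7 and the remaining ring carbon make up a three-membered ring, and C2 sits in the middle of an allene. C1-C2 rises to a double bond, and C1-C7 drops to a single bond. The four reacting atoms form a ring of four at the transition state. The varied group stands on C7 itself, an atom that receives a new bond.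

What would one expect from that alone? The forecaster reasoned that a methyl group suits a trigonal alkene carbon in the reactant. It reasoned that C7 would be a quaternary carbon of the small ring in the product, an uncomfortable place for the extra group. The forecaster thought that the methyl group would hinder the approach of C6 to C7. It thought that any electronic help from the methyl group would count for little, in the mistaken belief that the radical character would be shared with C1 and the amino group; in an allyl unit that character lies on the end carbons, here C2 and C7, and C1 is the middle one. The forecaster argued that the transition state should look like the product, so that whatever burdens the product should burden the transition state as well. The hydrogen member was therefore expected to have the lower barrier.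

Now an energy is needed, and here is the convention: energies are given in electronic energy at B3LYP-D3/TZVP in the gas phase, unless something else is named, and a barrier is counted from the reactant as the data set optimised it on its own. The energies are the RGD1 data set's own, at B3LYP-D3/TZVP; the set assigned each saddle point to its reaction with a trained classifier and reports no path followed from any of them at a DFT level; bond orders and charges are ours, at B3LYP-D3(BJ)/def2-SVP on the data set's geometries. On the effect of the group, the calculation gives this result: the barrier in electronic energy at B3LYP-D3/TZVP in the gas phase (above the reactant as the data set optimised it on its own) of the methyl member and that of the hydrogen member lie 0.4 kcal/mol apart, which counts as about the same. On the two barriers: the blind forecast that the hydrogen member would have the lower barrier does not hold: the barrier in electronic energy at B3LYP-D3/TZVP in the gas phase (above the reactant as the data set optimised it on its own) for the hydrogen member, 90.3 kcal/mol, and that for the methyl member, 89.9 kcal/mol, are about the same.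

Next, the transition states, for which bond orders are Wiberg bond orders in the IAO basis, at B3LYP-D3(BJ)/def2-SVP on the data set's geometries. The group stands on C7. The bond to ask about is C6-C7, set beside C6-C2. For the methyl member the calculation finds that C6-C2 at the transition state of the methyl member, 2.43 Å, is longer than C6-C7, 2.09 Å. For the hydrogen member it finds that C6-C2 at the transition state of the hydrogen member, 2.46 Å, is longer than C6-C7, 2.10 Å. Setting the two members side by side, the two members are about the same in the C6-C7 distance, the C6-C2 distance, the share of its change in bond order that C6-C7 has made and the share of its change in bond order that C6-C2 has made, all at the transition state. On its position, the transition state is late in both members. What remains is the product side, where the calculation finds that the reaction energy in electronic energy at B3LYP-D3/TZVP in the gas phase (between the molecules of the two sides, each as the data set optimised it on its own) for the methyl member, 42.8 kcal/mol, is higher than that for the hydrogen member, 40.7 kcal/mol.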